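In `C=CC[N:3]=[N+:7]=[N-:6].FC(F)(F)C[C:2]#[CH:9]>>C=CC[n:3]1[n:7][n:6][cH:9][c:2]1CC(F)(F)F`, an allyl group sits on N3 of the azide, joined through its methylene carbon, and a methylene group carrying a trifluoromethyl group sits on C2 of the terminal alkyne. The azide is a chain of three nitrogens, N3, N7 and N6, in which N7 carries a formal positive charge and N6, the unsubstituted end, a formal negative charge. The alkyne has its triple bond between C2 and C9, and C9 bears one hydrogen. Two new bonds join the molecules: N3 attaches to C2 in the new bond N3-C2, and N6 attaches to C9 in the new bond N6-C9. No bond breaks in the drawn change. The triple bond between C2 and C9 becomes a bond of a ring, and N7-N6 becomes a ring bond as well. The product contains a new five-membered ring of three nitrogens and two carbons. N3 now bears C2 beside N7 and the allyl group, and C9 now bears N6 beside C2 and its hydrogen. The numbers of 52 reactions of our own computing, each, as drawn, a 1,3-dipolar cycloaddition of an azide to an alkyne, stand together on a card (a summary in numbers, counted over reactions of one class) of this reaction's class; they all pair an azide with a terminal alkyne; for each the path counted is the one that bonds the substituted carbon of the alkyne to the substituted nitrogen of the azide. From member to member of the card the group on the azide's nitrogen and the group on the methylene carbon beside a terminal triple bond change; as drawn they differ in nothing else. Measured from the separated molecules, every barrier here is an electronic energy at ωB97M-V/def2-TZVP//B3LYP-D3(BJ)/def2-SVP in the gas phase. Half of the card's barriers lie under 18.0 kcal/mol, half over it; the middle eight tenths reach from 16.4 kcal/mol to 19.3 kcal/mol. With each member left out in turn, the median of the others misses its barrier by 1.1 kcal/mol on the mean and comes within two kcal/mol for 88% of them. The card's estimate for this reaction, made without it, comes to 18.0 kcal/mol. 18.3 kcal/mol is the barrier from this reaction's own calculation. Of the card's barriers eight in ten fill a range, and this one lies inside it. At 0.3 kcal/mol too low, the estimate's miss is smaller than the card's mean error of 1.1 kcal/mol. At the saddle point, the card has N3-C2 between 2.20 Å and 2.25 Å in eight of ten reactions and estimates 2.23 Å; calculated: 2.20 Å; the card has N6-C9 between 2.10 Å and 2.16 Å in eight of ten reactions and estimates 2.12 Å; calculated: 2.15 Å. N3-C2 is the longer of the two forming bonds in the card's estimate and in the calculation alike.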